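As drawn, the step is `C/[N:7]=[C:2](N)/[C:8](N)=[CH:4]\C>>C[N:7]1[C:2](N)=[C:8](N)[CH:4]1C`, with an amino group on C2, a second amino group on C8, a methyl group on N7, and a methyl group and one hydrogen on C4. A class means here the same pattern of bonds that form, break or change their order, between the same elements; its members are steps of two public data sets, computed anew.

What is the reactant? It is an open chain with no ring as drawn, and its backbone runs N7, C2, C8, C4. N7 and C2 share a carbon-nitrogen double bond, C2 and C8 share a single bond, and C8 and C4 share a carbon-carbon double bond. The two double bonds therefore stand on either side of C2-C8. Both amino groups sit on the inner atoms of this backbone, and the two methyl groups sit on its outer atoms. C2 carries two nitrogens, N7 and the nitrogen of its amino group. N7 carries no hydrogen. Neither structure has a formal charge, and the two structures are isomers.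

Which bonds change? The two outer atoms of the backbone are joined, and the new bond C4-N7 forms. No bond breaks. C2-N7 drops to a single bond, C8-C4 drops to a single bond, and C2-C8 rises to a double bond.

What shape do the reacting atoms take on the way? At the saddle point they form a ring of four atoms: N7, C2, C8 and C4.

What is new in the product? It has a four-membered ring with one double bond, C2-C8. N7 now bears three single bonds, and C4 bears four. The amino groups stand on the two doubly bonded ring carbons.

On geometries from B3LYP-D3(BJ)/def2-SVP throughout: electronic energies in the gas phase, with barriers from the minimum at the reactant end of the path. 52.0 kcal/mol at B3LYP/def2-SVP, 51.8 kcal/mol at B3LYP-D3(BJ)/def2-SVP: this step's barrier moves by -0.2 kcal/mol between the two. Of its class 261 steps are computed alike: for them that move has a median of -0.1 kcal/mol, and eight of ten lie between -0.7 kcal/mol and +0.4 kcal/mol: this step lies inside that span. A small median move, -0.1 kcal/mol: what counts on a next step of this class computed alike is the allowance, 0.6 kcal/mol around the barrier at B3LYP/def2-SVP with the median added: it held in eight of ten or more of these steps. For this step the sum is 51.9 kcal/mol and the barrier at B3LYP-D3(BJ)/def2-SVP 51.8 kcal/mol: 0.1 kcal/mol apart, within the allowance; with nothing added the two barriers lie 0.2 kcal/mol apart; this step is one of the 261 steps counted.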